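`FC(F)(F)[C:5]1=[CH:6][CH2:7][CH2:8]1>>FC(F)(F)[C:5]([CH:6]=[CH2:7])=[CH2:8]`

`CC(C)(C)[C:5]1=[CH:6][CH2:7][CH2:8]1>>CC(C)(C)[C:5]([CH:6]=[CH2:7])=[CH2:8]`

Read from left to right, both reactions drawn here are of one class: each is an electrocyclic ring opening of a cyclobutene.

What stays the same in the trifluoromethyl member and the tert-butyl member is the reacting core. Each reactant is a ring of four carbon atoms with one double bond. C5 and C6 carry that double bond, and C7 and C8 are the two methylene carbons that complete the ring. C7-C8 breaks, and no new bond forms between separate atoms. C6-C5 drops to a single bond. C7-C6 rises to a double bond, and C5-C8 rises to a double bond. The one group that is changed stands on C5: a trifluoromethyl group in the trifluoromethyl member, a tert-butyl group in the tert-butyl member. C5 is an atom whose own bonds change order, and it is the direct neighbour of C8, one end of the breaking bond. C6 carries one hydrogen. Each product is an open-chain conjugated diene with methylene ends at C7 and C8, and the group stands on C5, an inner carbon of the chain.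

A gap is called only where it is larger than 1.0 kcal/mol; the level and the medium stay the same throughout: B3LYP-D3(BJ)/def2-SVP, in the gas phase; the geometries come from B3LYP-D3(BJ)/def2-SVP for both kinds of energy, the harmonic frequencies from the same level; both members' barriers are counted from the reactant at its lowest located minimum; for the free energies every molecule counts as an ideal gas at 1 atm and 298.15 K. For the trifluoromethyl member the barrier in electronic energy is 35.7 kcal/mol, for the tert-butyl member it is 36.9 kcal/mol; the gap is 1.2 kcal/mol, and the lower barrier is the trifluoromethyl member's. The trifluoromethyl member comes to a barrier of 33.6 kcal/mol in free energy, the tert-butyl member to one of 35.1 kcal/mol; the trifluoromethyl member's is the lower by 1.5 kcal/mol. The barriers move by -2.1 kcal/mol for the trifluoromethyl member and by -1.8 kcal/mol for the tert-butyl member between electronic energy and free energy; the tert-butyl member's barrier less the trifluoromethyl member's makes a gap of +1.2 kcal/mol before the change and of +1.5 kcal/mol after, a move of 0.3 kcal/mol. With 177 pairs of 120 reactions of this class counted, a barrier's move has a median size of 1.7 kcal/mol, a gap's move one of 0.4 kcal/mol, and eight of ten gaps move by no more than 0.7 kcal/mol; counted over the 110 pairs whose gap is called in electronic energy: the same order in free energy in 100, the other order in none, too close to call in 10; this pair is one of those counted. With a further pair of the class in view, the estimate of the gap in free energy is the gap in electronic energy, to within 0.7 kcal/mol in eight cases of ten; against a gap's 0.4 kcal/mol, a barrier's own median move is 1.7 kcal/mol: twice as much or more; what is counted is how the change of the kind of energy carries through a pair, not the error of the harmonic treatment. Here the gap moves by 0.3 kcal/mol and so lies within the 0.7 kcal/mol that eight of ten keep; the pair's order holds: the trifluoromethyl member has the lower barrier in electronic energy and in free energy.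

How often such an estimate holds was counted on some computed cases of the class; for further cases it may hold less often.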